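`COC(=O)[N-:7]/[N+:6](C)=[N:8]/C.COC[C:2]#[CH:5]>>COC[C:2]1=[CH:5][N:8](C)[N:6](C)[N:7]1C(=O)OC`

`COC(=O)[N-:7]/[N+:6](C)=[N:8]/C.c1csc([C:2]#[CH:5])c1>>COC(=O)[N:7]1[N:6](C)[N:8](C)[CH:5]=[C:2]1c1cccs1`

As drawn, from left to right, either reaction is a 1,3-dipolar cycloaddition of an azimine to an alkyne.

The three-nitrogen partner is the same in both reactions: a chain of N8, N6 and N7. N8 carries a methyl group and is drawn double-bonded to N6, which carries another methyl group and the formal positive charge. N7 carries the formal negative charge and a methoxycarbonyl group. The other partner in each case is a terminal alkyne, with C5 as the end carbon holding its hydrogen and C2 as the inner carbon.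

The bond changes are shared as well. Two bonds form, N8-C5 and N7-C2, and no bond breaks as drawn. N8-N6 drops to a single bond, and C5-C2 goes from a triple to a double bond.

The one group that is changed sits on C2, directly on an atom that gains a bond. In the methoxymethyl member it is a methylene carbon joined to a methyl ether oxygen. In the 2-thienyl member it is a five-membered sulfur ring, attached through the ring carbon next to sulfur.

Each product is a neutral five-membered ring of N7, N6, N8, C5 and C2, with its three nitrogens in a row. The methyl groups stay on N8 and N6, and the methoxycarbonyl group stays on N7. C5 keeps its hydrogen, and the varied group ends up on C2, the ring carbon bonded to N7.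

For either member a barrier is the height above the separated molecules; each structure is optimised at B3LYP-D3(BJ)/def2-SVP, and the harmonic frequencies are computed on it at the same level; the numbers compared are barriers at B3LYP-D3(BJ)/def2-SVP in the gas phase; no lower barrier is named where the two lie within 1.0 kcal/mol; 298.15 K and 1 atm, ideal gas, are the conditions of the free energies; the free energy, unlike the electronic energy, counts that two separate molecules give up free motion to reach one saddle point.

The barriers in electronic energy are 3.3 kcal/mol for the methoxymethyl member and 5.1 kcal/mol for the 2-thienyl member; the gap is 1.8 kcal/mol, and the lower barrier is the methoxymethyl member's.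

In free energy the calculation gives 17.6 kcal/mol for the methoxymethyl member and 19.1 kcal/mol for the 2-thienyl member, a gap of 1.5 kcal/mol with the methoxymethyl member as the lower.

With the change of the kind of energy the methoxymethyl member's barrier moves by +14.3 kcal/mol and the 2-thienyl member's by +14.0 kcal/mol; the 2-thienyl member's barrier less the methoxymethyl member's makes a gap of +1.8 kcal/mol before the change and of +1.5 kcal/mol after, a move of 0.3 kcal/mol.

Taking the counted pairs of the class together, 532 pairs of 359 reactions, the median size of a barrier's move is 13.1 kcal/mol, that of a gap's move 0.5 kcal/mol; 1.0 kcal/mol or less is the move of eight gaps in ten; the order that is called in electronic energy, in 355 pairs, stands in free energy in 315, is turned round in 1 and is too close to call in 39; this pair is one of those counted.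

Turning to a further pair of the class, the gap in free energy is usually found within 1.0 kcal/mol of the gap in electronic energy; the barriers themselves move at least twice as far: 13.1 kcal/mol in the median against 0.5 kcal/mol; these numbers leave aside how near the harmonic treatment comes to the truth.

Here the gap moves by 0.3 kcal/mol, which is within the allowance of 1.0 kcal/mol; the order of the two holds, with the methoxymethyl member the lower in electronic energy as in free energy.

How often such an estimate holds was counted on some computed cases of the class; for further cases it may hold less often.

B3LYP-D3(BJ)/def2-SVP puts the electronic barriers too low: on the same geometries ωB97M-V/def2-TZVP gives 9.3 kcal/mol for the methoxymethyl member and 13.9 kcal/mol for the 2-thienyl member.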